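The task is to say, for `[CH2:4]=[O+:1][O-:7].C[C:8](C1CC1)=[CH2:6]>>C[C@@:8]1(C2CC2)[CH2:4][O:1][O:7][CH2:6]1`, how high the barrier is, how long the two forming bonds are at the saddle point, and how far the step has come there.

The forecaster pictured the molecule on the left as a dipole with a negative terminal oxygen O7 and an electrophilic carbon C4. The step drawn here, read from left to right, is a 1,3-dipolar cycloaddition of a carbonyl oxide to an alkene. Partner A is `[CH2:4]=[O+:1][O-:7]`, which bears O1, C4 and O7, and partner B is `[CH2:6]=[C:8](C)C1CC1`, which bears C6 and C8. In partner B, C8 bears a methyl group and a cyclopropyl group, while C6 is a terminal methylene. Two bonds form, C4-C8 and O7-C6. C4-O1 and C8-C6 each drop to a single bond. The product is drawn with a five-membered ring that holds both oxygens.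

The forecaster reasoned that a highly reactive dipole and an alkene without strongly deactivating groups should give a low barrier. The forecaster thought C6 the better partner for the nucleophilic oxygen O7, probably mistakenly, since the methyl and cyclopropyl groups should make C6 the nucleophilic end of the alkene. It reasoned that O7-C6 would therefore be the shorter forming bond at the saddle point. The forecaster expected bond formation at the disubstituted carbon C8 to be harder. It argued that the cyclopropyl group would stabilize positive charge at C8 and that C4-C8 could therefore stay long. The forecaster judged the step strongly exothermic and expected an early transition state. The forecaster guessed a figure for the barrier and one for each forming bond.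

Now to the calculation. The path has a single stage. The new carbon-carbon bond of the ring product comes out with C4-C8 at 1.56 Å at the product end of the path. Against that, the saddle point shows C4-C8 at 2.38 Å at the transition state. The forecast of 2.50 Å for C4-C8 is 0.12 Å longer than the calculated value and counts as a hit.

In the second new bond the ring product has O7-C6 at 1.41 Å at the product end of the path, and the saddle point carries O7-C6 at 2.39 Å at the transition state. The forecast of 2.10 Å for O7-C6 is 0.29 Å shorter than the calculated value.

What does it cost to reach that geometry? Barriers are counted from the separated molecules; unless something else is named they are given in electronic energy, in the gas phase, at PBE0-D3(BJ)/def2-TZVP//B3LYP-D3(BJ)/def2-SVP. Reaching the saddle-point geometry takes 4.3 kcal/mol of electronic energy to distort partner A into its transition-state shape at B3LYP-D3(BJ)/def2-SVP in the gas phase. It also takes 3.2 kcal/mol of electronic energy to distort partner B into its transition-state shape at B3LYP-D3(BJ)/def2-SVP in the gas phase. Against these two costs stands an electronic interaction energy of -11.5 kcal/mol between the two distorted partners at the transition state at B3LYP-D3(BJ)/def2-SVP in the gas phase. For the overall step the calculation returns a reaction energy in electronic energy between the separate, relaxed molecules of the two sides at PBE0-D3(BJ)/def2-TZVP//B3LYP-D3(BJ)/def2-SVP in the gas phase that comes to -67.8 kcal/mol. On the way there the path has a barrier of 2.6 kcal/mol in electronic energy above the complex of the two partners at PBE0-D3(BJ)/def2-TZVP//B3LYP-D3(BJ)/def2-SVP in the gas phase. Next comes a barrier of -1.7 kcal/mol in electronic energy above the separated molecules at PBE0-D3(BJ)/def2-TZVP//B3LYP-D3(BJ)/def2-SVP in the gas phase. The blind forecast of 4.0 kcal/mol for the barrier in electronic energy above the separated molecules at PBE0-D3(BJ)/def2-TZVP//B3LYP-D3(BJ)/def2-SVP in the gas phase lies 5.7 kcal/mol over the calculated value. The separated molecules first bind to a complex that lies 4.3 kcal/mol below them; the saddle point lies above that complex and below the separated molecules: hence the minus sign.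

Which pair of frontier orbitals is the closer one? Bond orders are Wiberg bond orders in the IAO basis and charges are IAO charges, at B3LYP-D3(BJ)/def2-SVP. Partner A has the HOMO of partner A at -6.7 eV at B3LYP-D3(BJ)/def2-SVP and the LUMO of partner A at -2.6 eV at B3LYP-D3(BJ)/def2-SVP. Partner B has the HOMO of partner B at -6.6 eV at B3LYP-D3(BJ)/def2-SVP and the LUMO of partner B at 0.4 eV at B3LYP-D3(BJ)/def2-SVP. The gap from the HOMO of partner A to the LUMO of partner B at B3LYP-D3(BJ)/def2-SVP, 7.1 eV, is larger than the gap from the HOMO of partner B to the LUMO of partner A at B3LYP-D3(BJ)/def2-SVP, 4.0 eV.

How does charge move at the saddle point? Partner B has given up 0.08 e of charge at the transition state, and partner A has taken up 0.08 e of charge at the transition state.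

The remaining question is how far the bonds have come. The saddle point shows C4-C8 with a bond order of 0.22 at the transition state and O7-C6 with a bond order of 0.21. For the two drawn double bonds the optimised structure has C4-O1 with a bond order of 1.41 and C8-C6 with a bond order of 1.65. Counted as progress, C4-C8 has made 21% of its change in bond order, and O7-C6 has made 19% of its change in bond order. On average the two forming bonds stand at 20% of their change in bond order. C4-C8 and O7-C6 are about equally far along at the transition state. The blind forecast that the transition state would be early holds: the saddle point is early.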